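I start with the ring in which the bonds change: at the saddle point of `c1ccc([N+:9](=[CH2:3])[O-:4])cc1.Cl[C:7]#[CH:1]>>Cl[C:7]1=[CH:1][O:4][N:9](c2ccccc2)[CH2:3]1`, the reacting atoms C3, N9, O4, C1 and C7 form a ring of five atoms.

The step drawn here, read from left to right, is a 1,3-dipolar cycloaddition of a nitrone to an alkyne.

I read the drawing atom by atom. C3 is the methylene end of the left-hand molecule. N9 carries the phenyl ring and O4. In the second molecule, C7 carries the chlorine and C1 carries the hydrogen. Two bonds form: C3-C7 and O4-C1. C3-N9 drops to a single bond. C7-C1 is drawn triple on the left and double on the right. That settles the structures, and I move on to the energies.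

The saddle point and the minima on both sides were optimised at B3LYP-D3(BJ)/def2-SVP, in gas phase. Every other level here is a single point on those geometries. I have three questions. What does each other level do to the barrier? How high is the barrier at each level? What is the reaction energy at each? For everything below, energies are given in electronic energy at B3LYP-D3(BJ)/def2-SVP in the gas phase and a barrier is counted from the separated molecules, unless something else is named.

I take the shifts now. I hold the functional of the geometry and change the basis set: in electronic energy in the gas phase, the change from B3LYP-D3(BJ)/def2-SVP to B3LYP-D3(BJ)/6-31G(d)//B3LYP-D3(BJ)/def2-SVP lowers the barrier, counted from the separated molecules, by 1.3 kcal/mol. Now a second functional enters: in electronic energy in the gas phase, the change from B3LYP-D3(BJ)/def2-SVP to M06-2X/6-31G(d)//B3LYP-D3(BJ)/def2-SVP raises the barrier, counted from the separated molecules, by 1.8 kcal/mol. Then I take a third functional, on the basis set of the geometry: in electronic energy in the gas phase, the change from B3LYP-D3(BJ)/def2-SVP to ωB97X-D/def2-SVP//B3LYP-D3(BJ)/def2-SVP raises the barrier, counted from the separated molecules, by 3.2 kcal/mol. That third functional stays and its basis set changes: in electronic energy in the gas phase, the change from B3LYP-D3(BJ)/def2-SVP to ωB97X-D/def2-TZVP//B3LYP-D3(BJ)/def2-SVP raises the barrier, counted from the separated molecules, by 7.0 kcal/mol.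

Now I write the barriers themselves, in the same order. In the calculation, level after level on the same structures (the saddle point and the minima on both sides, from B3LYP-D3(BJ)/def2-SVP), the barrier in electronic energy above the separated molecules in the gas phase reads 5.7 kcal/mol at B3LYP-D3(BJ)/def2-SVP, 4.4 kcal/mol at B3LYP-D3(BJ)/6-31G(d), 7.5 kcal/mol at M06-2X/6-31G(d), 8.9 kcal/mol at ωB97X-D/def2-SVP and 12.7 kcal/mol at ωB97X-D/def2-TZVP.

The last question concerns the two ends of the step, so I turn to the separate molecules on each side. I begin with a reaction energy of -58.3 kcal/mol in electronic energy between the separate, relaxed molecules of the two sides at B3LYP-D3(BJ)/def2-SVP in the gas phase. With the change of basis set, the calculation gives a reaction energy of -59.9 kcal/mol in electronic energy between the separate, relaxed molecules of the two sides at B3LYP-D3(BJ)/6-31G(d)//B3LYP-D3(BJ)/def2-SVP in the gas phase. The second functional brings a reaction energy of -63.0 kcal/mol in electronic energy between the separate, relaxed molecules of the two sides at M06-2X/6-31G(d)//B3LYP-D3(BJ)/def2-SVP in the gas phase. The third functional brings a reaction energy of -63.1 kcal/mol in electronic energy between the separate, relaxed molecules of the two sides at ωB97X-D/def2-SVP//B3LYP-D3(BJ)/def2-SVP in the gas phase. I close the list with a reaction energy of -55.7 kcal/mol in electronic energy between the separate, relaxed molecules of the two sides at ωB97X-D/def2-TZVP//B3LYP-D3(BJ)/def2-SVP in the gas phase.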